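The question: for the step `[CH2:5]=[NH+:2][CH2-:3].COC(OC)[C:7]#[C:4]C>>COC(OC)[C:7]1=[C:4](C)[CH2:5][NH:2][CH2:3]1`, how high is the barrier, how long are the two forming bonds at the transition state, and where on the path does that transition state lie?

The forecaster saw the structures, the bonds that change, the level and the medium. It saw no number of the calculation.

The step drawn here, read from left to right, is a 1,3-dipolar cycloaddition of an azomethine ylide to an alkyne.

Partner A is `[CH2:5]=[NH+:2][CH2-:3]`, which bears N2, C3 and C5, and partner B is `C[C:4]#[C:7]C(OC)OC`, which bears C4 and C7.

The drawing gives the following. N2 stands between the two methylene ends C3 and C5, it carries the positive formal charge, and C3 carries the negative one. C4 bears a methyl group and C7 a dimethoxymethyl group, and a triple bond joins these two carbons. Two bonds form, C5-C4 and C3-C7, so a five-membered ring closes that holds N2, C3, C7, C4 and C5. C5-N2, drawn double, drops to a single bond. In the product C4 and C7 are joined by a double bond, and N2 is a neutral ring nitrogen with one hydrogen.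

The forecaster reasoned that partner A would be a very reactive dipole and that its orbital gap to the alkyne would be small. It reasoned that the electronic part of the barrier should therefore be small. It thought the alkyne would be only moderately reactive. The main cost should be the freedom lost when two molecules come together. The forecaster concluded that this loss would set the height of the barrier.

The forecaster expected both forming bonds to be close in length at the transition state. It reasoned that the dimethoxymethyl group on C7 would make C4 the more electrophilic carbon and the more open one. C5-C4 should therefore be somewhat shorter than C3-C7. The forecaster expected an early transition state with long forming bonds because it judged the step strongly exothermic and the dipole very reactive.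

Now the answer, beginning with the energies: the level is ωB97M-V/def2-TZVP//B3LYP-D3(BJ)/def2-SVP in the gas phase, the energies are given in free energy (low modes after Grimme, 1 M) and a barrier is counted from the separated molecules, unless something else is named. Over the whole step the calculation has a reaction energy that comes to -72.8 kcal/mol between the separate, relaxed molecules of the two sides, in free energy (low modes after Grimme, 1 M) at ωB97M-V/def2-TZVP//B3LYP-D3(BJ)/def2-SVP in the gas phase. The climb to the saddle point is a barrier that comes to 11.9 kcal/mol above the separated molecules, in free energy (low modes after Grimme, 1 M) at ωB97M-V/def2-TZVP//B3LYP-D3(BJ)/def2-SVP in the gas phase. The blind forecast of 18.0 kcal/mol for the barrier in free energy (low modes after Grimme, 1 M) above the separated molecules at ωB97M-V/def2-TZVP//B3LYP-D3(BJ)/def2-SVP in the gas phase was 6.1 kcal/mol too high.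

Splitting the saddle point into its two partners, the electronic distortion energy of partner A at B3LYP-D3(BJ)/def2-SVP in the gas phase, 4.2 kcal/mol, is smaller than that of partner B, 5.3 kcal/mol. Against these distortions stands an electronic interaction energy of -12.0 kcal/mol between the two distorted partners at the transition state at B3LYP-D3(BJ)/def2-SVP in the gas phase.

The geometry comes next. The optimised saddle point has a single imaginary frequency of 238i cm-1. Its first forming bond to inspect is C5-C4 measuring 2.55 Å at the transition state. The forecast of 2.26 Å for C5-C4 was 0.29 Å too short. The other forming bond is C3-C7 measuring 2.50 Å. The forecast of 2.38 Å for C3-C7 was 0.12 Å too short, which counts as a hit. Set side by side, C3-C7 at the transition state, 2.50 Å, is shorter than C5-C4, 2.55 Å. The finished ring has C5-C4 measuring 1.52 Å at the product end of the path and C3-C7 measuring 1.52 Å.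

The charges are IAO charges and the bond orders are of Wiberg's kind, in the IAO basis, at B3LYP-D3(BJ)/def2-SVP. On the orbital side, the gap from the HOMO of partner A to the LUMO of partner B at B3LYP-D3(BJ)/def2-SVP, 5.3 eV, is smaller than the gap from the HOMO of partner B to the LUMO of partner A at B3LYP-D3(BJ)/def2-SVP, 7.2 eV. In the charge count, partner A has given up 0.13 e of charge at the transition state.

Among the bonds that the reactants bring, the computed structure has C5-N2 with a bond order of 1.35 at the transition state, C4-C7 with a bond order of 2.59 and N2-C3 with a bond order of 1.38. The two forming bonds appear as C5-C4 with a bond order of 0.19 and C3-C7 with a bond order of 0.18. The two forming bonds have made 18% of their change in bond order on average. The step has a synchronicity of 0.99 at the transition state. Along the path C5-C4 and C3-C7 change together. As for the position of the saddle point on the path, the blind forecast that the transition state would be early holds: the transition state is early.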